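`[BH3-:7][NH3+:5].C/[N:3]=[CH:1]/C1CC1`

Four bonds to hydrogen are at stake. H5-N3 and H7-C1 have to form. H5-N5 and B7-H7 have to break. C1-N3 drops to a single bond. I write the whole change down: `[BH3-:7][NH3+:5]` and `C/[N:3]=[CH:1]/C1CC1` go to `[BH2:7][NH2:5]` and `C[NH:3][CH2:1]C1CC1`. So H5 moves from N5 to N3, and H7 moves from B7 to C1. C1 carries a three-membered ring and N3 carries a methyl group. Neither group is on my list of changing bonds, so I set both aside.

Now the structures behind the energies. The saddle point and the minima on both sides were optimised at B3LYP-D3(BJ)/def2-SVP. I hold on to those structures. Every other level here is a single point on them. That leaves me three questions. How high is the barrier at each level? How far apart do the levels put it? Which way does each shift go?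

I need an energy now. What follows is electronic energy at B3LYP-D3(BJ)/def2-SVP in the gas phase wherever nothing else is named, with each barrier counted from the separated molecules. I start with the level of the optimisation. The calculation finds a barrier in electronic energy above the separated molecules at B3LYP-D3(BJ)/def2-SVP in the gas phase that comes to 6.5 kcal/mol. The basis set changes next. This single point brings a barrier in electronic energy above the separated molecules at B3LYP-D3(BJ)/def2-TZVP//B3LYP-D3(BJ)/def2-SVP in the gas phase that comes to 10.9 kcal/mol. Then the basis set stays and the functional changes. Here I get a barrier in electronic energy above the separated molecules at ωB97X-D/def2-TZVP//B3LYP-D3(BJ)/def2-SVP in the gas phase that comes to 12.5 kcal/mol.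

Now the two ends of the step, with the saddle point left aside. I take the levels in the same order. The first entry is a reaction energy in electronic energy between the separate, relaxed molecules of the two sides at B3LYP-D3(BJ)/def2-SVP in the gas phase that comes to -24.7 kcal/mol. The second is a reaction energy in electronic energy between the separate, relaxed molecules of the two sides at B3LYP-D3(BJ)/def2-TZVP//B3LYP-D3(BJ)/def2-SVP in the gas phase that comes to -23.7 kcal/mol. The third is a reaction energy in electronic energy between the separate, relaxed molecules of the two sides at ωB97X-D/def2-TZVP//B3LYP-D3(BJ)/def2-SVP in the gas phase that comes to -26.2 kcal/mol.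

Back to the saddle point, for the last question. I measure each single point against the level of the optimisation, starting with the new basis set. Set against B3LYP-D3(BJ)/def2-SVP, B3LYP-D3(BJ)/def2-TZVP//B3LYP-D3(BJ)/def2-SVP raises the barrier, counted from the separated molecules, by 4.4 kcal/mol, both in electronic energy in the gas phase. One level remains on my list. Set against B3LYP-D3(BJ)/def2-SVP, ωB97X-D/def2-TZVP//B3LYP-D3(BJ)/def2-SVP raises the barrier, counted from the separated molecules, by 6.0 kcal/mol, both in electronic energy in the gas phase.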